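Put yourself in the seat of someone who has only the drawn structures. The forecaster thought at once of a fragmentation, in which the aldehyde would give up its formyl carbon as a small carbonyl fragment. The forecaster reasoned that the carbon skeleton would then be left as an alkene. Here is the reaction with its labels, so that you can follow along: `C[CH:7](C)[C:8](C)(C)[CH:1]=O>>C[C:7](C)=[C:8](C)C.O=[CH2:1]`.

What can you read off the drawing yourself? H7 sits on C7, and C7 carries two methyl groups. Its neighbour C8 carries two further methyl groups and the formyl carbon C1. In the step, C7-H7 breaks, C1-H7 forms and C8-C1 breaks. The atoms H7, C7, C8 and C1 are the ones that react, and at the transition state they form a ring of four atoms.

How did the forecaster get from there to a barrier? It reasoned that moving a hydrogen from one carbon to another within so small a ring, coupled to the cutting of a carbon-carbon bond, would suffer from poor overlap. The forecaster concluded that the barrier should be very high. It thought that the four methyl groups would stabilise the alkene and should take something off that barrier. It also argued that C1 would accept the hydrogen readily, since the fragment that leaves was thought to be a stable closed-shell molecule.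

And the look of the transition state? The forecaster pictured the hydrogen as roughly shared between its two carbons. It expected C8-C1 to be stretched a good way toward scission. The forecaster judged that a structure of this kind should be called central.

Now to the calculation, beginning with geometry. Where does the hydrogen start? The optimised reactant has a C7-H7 distance of 1.11 Å at the reactant end of the path. At the saddle point you find a C7-H7 distance of 1.73 Å at the transition state. Toward its new partner, the same structure shows a C1-H7 distance of 1.23 Å. The hydrogen is thus less evenly shared than the forecaster pictured, and lies nearer C1. The forecast of 1.40 Å for C1-H7 was 0.17 Å too long. For scale, the path ends with a C1-H7 distance of 1.12 Å at the product end of the path.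

What about the carbon-carbon bond that has to go? It begins with a C8-C1 distance of 1.52 Å at the reactant end of the path, and the computed saddle point has a C8-C1 distance of 1.69 Å at the transition state. On this bond, the forecast of 2.12 Å for C8-C1 was 0.43 Å too long.

Lengths are one way of looking; bond orders are another. A word on conventions before you use them: the charges are IAO charges and the bond orders are of Wiberg's kind, in the IAO basis, at B3LYP-D3(BJ)/def2-SVP. How far has each bond come? For the hydrogen's old bond, C7-H7 has covered 80% of the way to its product bond order at the transition state. For its new one, C1-H7 has covered 73% of the way to its product bond order. For the scission, C8-C1 has covered 26% of the way to its product bond order. In the sequence of events, along the path C8-C1 lags behind C1-H7, and along the path C8-C1 lags behind C7-H7. As to the course as a whole, the path has a single stage.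

You can follow the charges too. The calculation puts -0.08 e on C7 at the reactant end of the path and 0.16 e on C7 at the transition state. The formyl carbon carries 0.27 e on C1 at the reactant end of the path and 0.10 e on C1 at the transition state.

Where on the way from reactant to products does the saddle point stand, then? Over the set of bonds, the three forming and breaking bonds have made 60% of their change in bond order on average. As regards the position, the blind forecast that the transition state would be central holds: the transition state is central.

That leaves the energy, and you need the convention for it: barriers are counted from the minimum at the reactant end of the path; unless something else is named they are given in electronic energy, in the gas phase, at ωB97M-V/def2-TZVP//B3LYP-D3(BJ)/def2-SVP. How do the two ends of the path compare? The calculation finds a 27.5 kcal/mol reaction energy in electronic energy between the minima at the two ends of the path at ωB97M-V/def2-TZVP//B3LYP-D3(BJ)/def2-SVP in the gas phase. How high is the climb through the ring of four atoms? It comes out as a barrier of 69.1 kcal/mol in electronic energy above the minimum at the reactant end of the path at ωB97M-V/def2-TZVP//B3LYP-D3(BJ)/def2-SVP in the gas phase. The blind forecast of 78.0 kcal/mol for the barrier in electronic energy above the minimum at the reactant end of the path at ωB97M-V/def2-TZVP//B3LYP-D3(BJ)/def2-SVP in the gas phase was 8.9 kcal/mol too high.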